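`c1ccc(C/[C:8](=[O+:4]/[O-:7])[CH2:9]c2ccccn2)nc1`

Two methylene groups, each carrying a pyridine ring through the ring carbon next to the ring nitrogen, flank the reacting carbon C8 in `c1ccc(C/[C:8](=[O+:4]/[O-:7])[CH2:9]c2ccccn2)nc1>>c1ccc(C/[C:8]([O:4][OH:7])=[CH:9]\c2ccccn2)nc1`. As drawn, from left to right, this step is a 1,4-shift of a hydrogen from the syn alkyl group of a carbonyl oxide to its end oxygen. The left side is a carbonyl oxide, neutral overall: C8 is drawn with a double bond to O4, O4 carries a formal positive charge, and O7, bonded to O4 alone, carries a formal negative charge. C8 bears no hydrogen. C9 is one of the two methylene carbons; it holds H9, a second hydrogen and one pyridine ring, and it is bonded to C8. The chain C9, C8, O4, O7 joins the atom that H9 leaves to the atom that receives it, four heavy atoms in all. The right side is a hydroperoxide on an alkene carbon, and no formal charge is drawn on it: the former H9 sits on O7, O7 is bonded to O4, and O4 is bonded to C8. C8 carries three groups there: O4, C9 and the unlabelled methylene group with its ring. C9 holds one hydrogen and its pyridine ring, which is attached directly to the alkene carbon. The new bond on the product side is H9-O7, and the bond that is gone is H9-C9. C9-C8 rises to a double bond, and C8-O4 drops to a single bond. Reaction energies are differences between the reactant and the product, each at its lowest located minimum; the energies are electronic, in the gas phase; the two levels differ in how the energy is computed, not in the structures: the geometries are those of B3LYP-D3(BJ)/def2-SVP. For this step the calculation gives a reaction energy of -25.3 kcal/mol at M06-2X/def2-TZVP and of -23.0 kcal/mol at ωB97M-V/def2-TZVP; the shift is +2.3 kcal/mol. For this class (62 counted steps), the shift has a median of +1.7 kcal/mol, eight of ten from +1.3 kcal/mol to +2.2 kcal/mol; this step is among those counted and lies over that span. With a further step of this class in hand, the class's rule gives that step's reaction energy at ωB97M-V/def2-TZVP as the one at M06-2X/def2-TZVP plus 1.7 kcal/mol, allowing 0.5 kcal/mol, that span's farthest reach from its median; what the margin covers is the shift's spread among the counted steps, not the error of either level. On this step: -25.3 kcal/mol plus 1.7 kcal/mol gives -23.6 kcal/mol; the calculation at ωB97M-V/def2-TZVP has -23.0 kcal/mol, a gap of 0.6 kcal/mol, outside the margin.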